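Start at the reactant end of the path, with two separate molecules, and accept nothing beyond what is drawn: `O=[N+]([O-])c1ccc([N:9]=[N+:4]=[N-:2])cc1.FC(F)C[C:8]#[CH:6]>>O=[N+]([O-])c1ccc(-[n:9]2[n:4][n:2][cH:6][c:8]2CC(F)F)cc1`. As drawn, from left to right, this step is a 1,3-dipolar cycloaddition of an azide to an alkyne.

Check the atoms one at a time. In the azide, N9 is the nitrogen bonded to the benzene ring, N4 stands in the middle of the chain, and N2 is the terminal nitrogen. The benzene ring carries a nitro group at the position opposite N9. In the alkyne, C6 is the carbon that bears a hydrogen, and C8 is the carbon that bears the side chain. That side chain is a methylene group joined to a carbon with two fluorines. C8 and C6 share a triple bond.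

Now compare the right-hand side. Two bonds form: N9-C8 and N2-C6. The drawn product has a ring of five atoms, three nitrogens and two carbons, and the benzene ring hangs from one of those nitrogens. C8 keeps its side chain and C6 keeps its hydrogen.

A drawing gives connections. Energies and distances must come from the calculation. Unless something else is named, an energy here is an electronic energy at B3LYP-D3(BJ)/def2-SVP in the gas phase and a barrier is counted from the complex of the two partners. By bond order is meant the Wiberg bond order in the IAO basis, by charge the IAO charge.

So put the structures to the test at the two new bonds. What separates N9 from C8, and N2 from C6, at a point on the climb? The point at 25% of the stretch of the path in which the bonds change has an electronic energy at B3LYP-D3(BJ)/def2-SVP in the gas phase of 19.4 kcal/mol above the complex of the two partners, with 2.32 Å for N9-C8 (bond order 0.19), 2.14 Å for N2-C6 (0.27).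

A sceptic wants the top of the climb located. Where does the transition state lie? The transition state is reached at 30% of the stretch of the path in which the bonds change.

How high is that top? Computed, the climb comes out as a 19.7 kcal/mol barrier at B3LYP-D3(BJ)/def2-SVP in the gas phase, in electronic energy, above the complex of the two partners. Beside it stands a 24.7 kcal/mol barrier at ωB97M-V/def2-TZVP//B3LYP-D3(BJ)/def2-SVP in the gas phase, in electronic energy, above the complex of the two partners.

How far have the bond changes come at that top? Judged by how far the bond changes have come at the transition state, 23% on average (under 40% early, over 60% late), the transition state is early; the per cent of the stretch says where it lies on the way, which is another measure. The path has a single stage.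

Then the far side needs the same scrutiny. What do N9-C8 and N2-C6 measure at the far edge of the stretch? The point at 99% of the stretch of the path in which the bonds change has an electronic energy at B3LYP-D3(BJ)/def2-SVP in the gas phase of 44.3 kcal/mol below the complex of the two partners, with 1.48 Å for N9-C8 (bond order 1.14), 1.38 Å for N2-C6 (1.28). The path goes on beyond the point at 99% of that stretch: the energy there is still 18.5 kcal/mol above the minimum at the product end of the path. The calculation gives a reaction energy of -62.8 kcal/mol at B3LYP-D3(BJ)/def2-SVP in the gas phase, in electronic energy, between the minima at the two ends of the path.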